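The cyanomethyl member: `[N-:7]=[N+:5]=[O:9].C[C:4](CC#N)=[CH2:1]>>C[C@:4]1(CC#N)[N:7]=[N:5][O:9][CH2:1]1`

The tert-butoxy member: `[N-:7]=[N+:5]=[O:9].CC(C)(C)O[C:4](C)=[CH2:1]>>CC(C)(C)O[C@:4]1(C)[N:7]=[N:5][O:9][CH2:1]1`

Each of the two reactions drawn here, read from left to right, is a 1,3-dipolar cycloaddition of nitrous oxide to an alkene.

One change separates the two: the group on C4 is a cyanomethyl group in the cyanomethyl member and a tert-butoxy group in the tert-butoxy member. Everything else in the drawings is shared. The dipole in both is nitrous oxide, a chain of three atoms, with N7 at one end carrying the formal negative charge, N5 in the middle carrying the formal positive charge, and O9 at the other end. The alkene in both has a methylene end, C1, double-bonded to C4, and C4 also carries a methyl group. In the cyanomethyl member the varied group reaches C4 through a carbon, a methylene with the cyano group on it; in the tert-butoxy member it reaches C4 through its oxygen, which also holds the tert-butyl carbon. For both reactions, O9-C1 forms and N7-C4 forms. C1-C4 drops to a single bond and O9-N5 drops to a single bond. No bond breaks outright. The varied group sits directly on a reacting atom: C4 takes the new bond to N7. Each product is a neutral five-membered ring, running C4, N7, N5, O9, C1 and back to C4, with a double bond between N7 and N5. In each product C4 bears N7, C1, the methyl group and the varied group.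

No lower barrier is named where the two lie within 1.0 kcal/mol; the numbers compared are electronic energies at B3LYP-D3(BJ)/def2-SVP; for either member a barrier is the height above the separated molecules; each structure is the one optimised in the gas phase, with the solvent model added by a single-point calculation.

The cyanomethyl member's barrier stands at 25.1 kcal/mol and the tert-butoxy member's at 28.1 kcal/mol in the gas phase; the cyanomethyl member's is the lower by 3.0 kcal/mol.

The barriers in a conductor-like polarizable continuum model of toluene are 25.4 kcal/mol for the cyanomethyl member and 28.0 kcal/mol for the tert-butoxy member: the two lie 2.6 kcal/mol apart, and the cyanomethyl member has the lower barrier.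

The change from the gas phase to the conductor-like model of toluene moves the cyanomethyl member's barrier by +0.3 kcal/mol and the tert-butoxy member's by -0.1 kcal/mol; the gap, the tert-butoxy member's barrier less the cyanomethyl member's, goes from +3.0 kcal/mol to +2.6 kcal/mol: a move of 0.4 kcal/mol.

With 214 pairs of 201 reactions of this class counted, a barrier's move has a median size of 0.2 kcal/mol, a gap's move one of 0.2 kcal/mol, and eight of ten gaps move by no more than 0.5 kcal/mol; of the 120 pairs whose gap is called in the gas phase, the order in the conductor-like model of toluene is the same in 114, the reverse in none and too close to call in 6; this pair is among those counted.

If a further pair of this class is in question, the gap in the conductor-like model of toluene is estimated as the gap in the gas phase, plus or minus 0.5 kcal/mol in eight cases of ten; a single barrier moves no further here than a gap: 0.2 kcal/mol in the median against 0.2 kcal/mol; how true the continuum model is lies outside these numbers.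

This pair's gap moves by 0.4 kcal/mol, within the allowance of 0.5 kcal/mol; the cyanomethyl member has the lower barrier in the gas phase and in the conductor-like model of toluene alike: the order holds.

How often such an estimate holds was counted on some computed cases of the class; for further cases it may hold less often.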